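Which bonds change when this diazo compound loses its nitrogen, and what does each reacting atom bear at the end?

Let us read it from the drawing: `FC(F)(F)O[CH2:5][C:7]([CH:6]=[N+:4]=[N-:1])=[O:3]>>[N:1]#[N:4].FC(F)(F)O[CH2:5][CH:6]=[C:7]=[O:3]`.

The step drawn here, read from left to right, is a Wolff rearrangement.

Begin with the groups in the reactant. At one end of the chain stands a diazo group: N1 is the terminal nitrogen, with a formal negative charge, and N4 is the inner nitrogen, with a formal positive charge. N4 is joined to C6 by a double bond. C6 carries one hydrogen and a single bond to C7. C7 is a carbonyl carbon: it holds O3 by a double bond, has no hydrogen, and is joined on its other side to C5. C5 is a methylene carbon, and its remaining bond leads to the oxygen of a trifluoromethoxy group at the other end of the chain. That oxygen stays on C5 on both sides of the arrow, and the three fluorines stay on their carbon, so the reacting atoms are the three carbons C5, C7 and C6 and the two nitrogens.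

Now read across the arrow. Two bonds break: C6-N4, which releases N1 and N4 as one molecule of nitrogen, and C5-C7, which takes the methylene carbon off the carbonyl carbon. One bond forms: C5-C6, so the methylene carbon stands on the carbon that held the diazo group. N4-N1 rises to a triple bond in the nitrogen molecule, and C7-C6 rises to a double bond. The organic product is a ketene: C6 bears its hydrogen, C5 and the double bond to C7, and C7 bears nothing but C6 and O3, with a double bond to each.

B3LYP-D3(BJ)/def2-SVP, gas phase, for energies, geometries and harmonic frequencies alike; in this class one molecule passes through the saddle point, and both barriers count from the reactant at its lowest located minimum.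

Added here is the change in zero-point energy, the energy that a molecule's vibrations keep even at absolute zero.

This reaction's barrier: 49.0 kcal/mol in electronic energy, 45.4 kcal/mol with zero-point energy; the correction is -3.6 kcal/mol.

Over 104 counted reactions of the class: a median of -3.6 kcal/mol, -3.9 kcal/mol to -3.3 kcal/mol for four in five.

A margin of 0.3 kcal/mol around the electronic barrier less 3.6 kcal/mol took in at least four in five of these reactions: keep it for a further reaction.

For this reaction the median correction gives 45.4 kcal/mol, the computed barrier 45.4 kcal/mol: a gap of 0.0 kcal/mol, inside the margin. B3LYP-D3(BJ)/def2-SVP puts this step's electronic barrier too high: on the same geometries ωB97M-V/def2-TZVP gives 40.5 kcal/mol.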